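`[H]/N=[C:8](\[C:5](=C)O)[NH2:1]`

Ring of four atoms at the saddle point: C5, C8, N1 and H1, in this step: `[H]/N=[C:8](\[C:5](=C)O)[NH2:1]>>N=[C:8]=[NH:1].C=[CH:5]O`. The steps classed with this one are steps that start from one molecule, taken from two public data sets and computed anew; they share one pattern of bonds with it: a carbon-hydrogen bond forms, a carbon-carbon bond breaks, a hydrogen-nitrogen bond breaks and a carbon-nitrogen single bond becomes a double bond. The class takes in which changing bonds share an atom and leaves out all else in a structure; in size the members go up to 9 non-hydrogen atoms. The reactant is one small open-chain molecule with C8 at its centre. As drawn, C8 carries three groups: N1, C5 and a second nitrogen, joined by a double bond and bearing its own hydrogen. N1 is an amino nitrogen with two hydrogens, H1 and one other. C5 bears a hydroxyl group and a double bond to a methylene end, and has no hydrogen of its own. N1 and C5 are both bonded to C8, a one-atom link between the atom that gives up H1 and the atom that takes it. H1 is the atom that changes partners: C5-H1 forms and N1-H1 breaks. C8-C5 breaks, which cuts the molecule in two. C8-N1 rises to a double bond. In `N=[C:8]=[NH:1]`, C8 now bears just its two nitrogens, each by a double bond, and N1 has a single hydrogen. In `C=[CH:5]O`, an enol, C5 now bears the former H1 where C8 was attached. One level throughout, B3LYP-D3(BJ)/def2-SVP, gas phase, geometries and harmonic frequencies included; in this class one molecule passes through the saddle point; each barrier is taken from the minimum at the reactant end of the path. Zero-point energy is what a molecule's vibrations keep at absolute zero; a barrier takes in its change from starting point to saddle point. -6.3 kcal/mol: that is the correction of this step, whose barrier is 88.3 kcal/mol in electronic energy and 82.0 kcal/mol with zero-point energy. 163 steps counted for the class: a median correction of -5.1 kcal/mol, four in five between -6.6 kcal/mol and -3.5 kcal/mol; this step's correction lies inside that range. On a further step of the class take 5.1 kcal/mol off the electronic barrier and keep a margin of 1.6 kcal/mol: that held in at least four of five counted steps. 88.3 kcal/mol less 5.1 kcal/mol leaves 83.2 kcal/mol; computed: 82.0 kcal/mol; the gap, 1.2 kcal/mol, lies inside the margin.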